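I start with what is drawn: `C/[CH:4]=[CH:7]/[CH:8]=[CH:3]/Cl.COC[CH:5]=[O:2]>>COC[C@@H:5]1[C@H:4](C)[CH:7]=[CH:8][C@H:3](Cl)[O:2]1`. Chlorine sits on C3. A methyl group sits on C4. C7 and C8 link those two ends of the diene. A methoxymethyl group sits on C5, the aldehyde carbon, and O2 is its oxygen.

I commit to the bonds. C4-C5 forms. C3-O2 forms. C7-C8 rises to a double bond. C4-C7, C8-C3 and C5-O2 each drop to a single bond. The product holds a six-membered ring with one oxygen in it. At the transition state the reacting atoms form a ring of six atoms, and the path is endo.

The step drawn here, read from left to right, is a hetero-Diels-Alder reaction of a diene with a heterodienophile.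

How hard should this be? The forecaster reasoned that a carbonyl would be a reluctant partner for a hydrocarbon diene. It argued that the carbon-oxygen pi bond was strong and poorly matched to the diene. It reasoned that the chlorine on C3 would make that end less nucleophilic. It thought the methyl on C4 would get in the way at the forming C4-C5 bond. It judged the methoxy oxygen to offer only a mild inductive pull.

And the energy of the whole step? The forecaster reasoned that breaking the carbonyl pi bond would be costly. It expected the ring and the adjacent methyl and methoxymethyl groups to eat part of the gain from the two new sigma bonds.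

I fix the convention now: energies are given in electronic energy at ωB97M-V/def2-TZVP//B3LYP-D3(BJ)/def2-SVP in the gas phase, unless something else is named, and a barrier is counted from the separated molecules.

The calculation gives a barrier in electronic energy above the separated molecules at ωB97M-V/def2-TZVP//B3LYP-D3(BJ)/def2-SVP in the gas phase that comes to 23.9 kcal/mol. The blind forecast of 27.0 kcal/mol for the barrier in electronic energy above the separated molecules at ωB97M-V/def2-TZVP//B3LYP-D3(BJ)/def2-SVP in the gas phase lies 3.1 kcal/mol over the calculated value.

I walk through the kinds of energy from there. With zero-point energy I have a barrier in electronic energy with zero-point energy above the separated molecules at ωB97M-V/def2-TZVP//B3LYP-D3(BJ)/def2-SVP in the gas phase that comes to 26.2 kcal/mol. With enthalpy I have a barrier in enthalpy above the separated molecules at ωB97M-V/def2-TZVP//B3LYP-D3(BJ)/def2-SVP in the gas phase that comes to 25.2 kcal/mol. Free energy brings a barrier in free energy (harmonic, 1 atm) above the separated molecules at ωB97M-V/def2-TZVP//B3LYP-D3(BJ)/def2-SVP in the gas phase that comes to 39.6 kcal/mol. Treating the low modes differently brings a barrier in free energy (low modes after Grimme, 1 atm) above the separated molecules at ωB97M-V/def2-TZVP//B3LYP-D3(BJ)/def2-SVP in the gas phase that comes to 40.2 kcal/mol.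

For dissolved species, the standard state is the reference concentration at which a free energy is quoted. I change that reference and note a barrier in free energy (harmonic, 1 M) above the separated molecules at ωB97M-V/def2-TZVP//B3LYP-D3(BJ)/def2-SVP in the gas phase that comes to 37.7 kcal/mol. With the low modes treated as before, I note a barrier in free energy (low modes after Grimme, 1 M) above the separated molecules at ωB97M-V/def2-TZVP//B3LYP-D3(BJ)/def2-SVP in the gas phase that comes to 38.3 kcal/mol.

Same saddle point, other methods. I set them side by side: on the geometries optimised at B3LYP-D3(BJ)/def2-SVP, the saddle point's and those of the minima on both sides, the barrier in electronic energy above the separated molecules in the gas phase comes to 19.1 kcal/mol at B3LYP-D3(BJ)/def2-SVP, 24.3 kcal/mol at M06-2X/def2-TZVP, 19.9 kcal/mol at PBE0-D3(BJ)/def2-TZVP, 25.7 kcal/mol at ωB97X-D/def2-TZVP and 23.9 kcal/mol at ωB97M-V/def2-TZVP. I take the shifts one at a time. To begin, in electronic energy in the gas phase, the change from B3LYP-D3(BJ)/def2-SVP to M06-2X/def2-TZVP//B3LYP-D3(BJ)/def2-SVP raises the barrier, counted from the separated molecules, by 5.2 kcal/mol. Next, in electronic energy in the gas phase, the change from B3LYP-D3(BJ)/def2-SVP to PBE0-D3(BJ)/def2-TZVP//B3LYP-D3(BJ)/def2-SVP moves the barrier, counted from the separated molecules, by 0.8 kcal/mol, which counts as about the same. Then, in electronic energy in the gas phase, the change from B3LYP-D3(BJ)/def2-SVP to ωB97X-D/def2-TZVP//B3LYP-D3(BJ)/def2-SVP raises the barrier, counted from the separated molecules, by 6.6 kcal/mol.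

Where does the step lead? The path ends at a reaction energy in electronic energy between the minima at the two ends of the path at ωB97M-V/def2-TZVP//B3LYP-D3(BJ)/def2-SVP in the gas phase that comes to -25.1 kcal/mol. The geometry's method has a reaction energy in electronic energy between the minima at the two ends of the path at B3LYP-D3(BJ)/def2-SVP in the gas phase that comes to -24.1 kcal/mol. The two sides yield a reaction energy in electronic energy between the separate, relaxed molecules of the two sides at ωB97M-V/def2-TZVP//B3LYP-D3(BJ)/def2-SVP in the gas phase that comes to -29.7 kcal/mol. The blind forecast of -15.0 kcal/mol for the reaction energy in electronic energy between the separate, relaxed molecules of the two sides at ωB97M-V/def2-TZVP//B3LYP-D3(BJ)/def2-SVP in the gas phase lies 14.7 kcal/mol over the calculated value.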